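Student: How high is the barrier for opening this four-membered ring, and how far does the number differ from one level of theory to the next?

Tutor: Begin with the ring as drawn, `CO[C:4]1=[CH:5][C:8](=O)[C@@H:9]1CC#N`. C4 carries the methoxy group, C8 carries the carbonyl oxygen, C5 stands between them with one hydrogen, and C9 carries the cyanomethyl group and one hydrogen. The step as drawn is `CO[C:4]1=[CH:5][C:8](=O)[C@@H:9]1CC#N>>CO/[C:4]([CH:5]=[C:8]=O)=[CH:9]/CC#N`. As drawn, from left to right, this step is an electrocyclic ring opening of a cyclobutenone to a vinylketene. Compare the two sides atom by atom. C8-C9 breaks. C8-C5 rises to a double bond, C4-C9 rises to a double bond, and C5-C4 drops to a single bond.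

The saddle point and the minima on both sides were optimised at B3LYP-D3(BJ)/def2-SVP, and each other level we meet is a single point on those geometries. What does that level give for the barrier and for the reaction energy? What does each other level give, and how far does it stand from the geometry's own level?

Unless something else is named, an energy here is an electronic energy at B3LYP-D3(BJ)/def2-SVP in the gas phase, and a barrier is counted from the reactant at its lowest located minimum. For the geometry's own level, the calculation finds a barrier in electronic energy above the reactant at its lowest located minimum at B3LYP-D3(BJ)/def2-SVP in the gas phase that comes to 27.2 kcal/mol. The two sides of the step come with a 2.2 kcal/mol reaction energy in electronic energy between the separate, relaxed molecules of the two sides at B3LYP-D3(BJ)/def2-SVP in the gas phase.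

Now take the basis sets, one after another. The first single point brings a barrier in electronic energy above the reactant at its lowest located minimum at B3LYP-D3(BJ)/6-31G(d)//B3LYP-D3(BJ)/def2-SVP in the gas phase that comes to 27.2 kcal/mol. For the two sides of the step it brings a 3.7 kcal/mol reaction energy in electronic energy between the separate, relaxed molecules of the two sides at B3LYP-D3(BJ)/6-31G(d)//B3LYP-D3(BJ)/def2-SVP in the gas phase. Set against B3LYP-D3(BJ)/def2-SVP, B3LYP-D3(BJ)/6-31G(d)//B3LYP-D3(BJ)/def2-SVP moves the barrier, counted from the reactant at its lowest located minimum, by 0.0 kcal/mol, which counts as about the same, both in electronic energy in the gas phase.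

The next single point has a barrier in electronic energy above the reactant at its lowest located minimum at B3LYP-D3(BJ)/def2-TZVP//B3LYP-D3(BJ)/def2-SVP in the gas phase that comes to 25.7 kcal/mol. Its figure for the two sides is a 0.5 kcal/mol reaction energy in electronic energy between the separate, relaxed molecules of the two sides at B3LYP-D3(BJ)/def2-TZVP//B3LYP-D3(BJ)/def2-SVP in the gas phase. Set against B3LYP-D3(BJ)/def2-SVP, B3LYP-D3(BJ)/def2-TZVP//B3LYP-D3(BJ)/def2-SVP lowers the barrier, counted from the reactant at its lowest located minimum, by 1.5 kcal/mol, both in electronic energy in the gas phase.

Two levels remain, each with a functional of its own. One of them gives a barrier in electronic energy above the reactant at its lowest located minimum at B3LYP/def2-SVP//B3LYP-D3(BJ)/def2-SVP in the gas phase that comes to 28.2 kcal/mol. For the two sides it gives a 2.1 kcal/mol reaction energy in electronic energy between the separate, relaxed molecules of the two sides at B3LYP/def2-SVP//B3LYP-D3(BJ)/def2-SVP in the gas phase.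

The final level gives a barrier in electronic energy above the reactant at its lowest located minimum at ωB97X-D/def2-TZVP//B3LYP-D3(BJ)/def2-SVP in the gas phase that comes to 31.4 kcal/mol. Between reactant and product it has a 5.1 kcal/mol reaction energy in electronic energy between the separate, relaxed molecules of the two sides at ωB97X-D/def2-TZVP//B3LYP-D3(BJ)/def2-SVP in the gas phase. Set against B3LYP-D3(BJ)/def2-SVP, ωB97X-D/def2-TZVP//B3LYP-D3(BJ)/def2-SVP raises the barrier, counted from the reactant at its lowest located minimum, by 4.2 kcal/mol, both in electronic energy in the gas phase.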